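A: Take the step as drawn: `CC(=O)Oc1cc[c:6]([O:4]/[C:2](C)=[N:8]/C)cc1>>CC(=O)Oc1cc[c:6]([N:8](C)[C:2](C)=[O:4])cc1`. Ring carbon C6 carries O4, and O4 is joined to C2. C2 bears a methyl group and stands in a double bond to N8, and N8 bears a methyl group of its own.

B: Give me the rest of the molecule as well.

A: The ring has six carbons. Opposite C6 it carries an acetate ester group, drawn alike on both sides.

B: On the left N8 reaches the ring through C2 and O4 alone. Now read the right side.

A: On the right N8 stands on C6 and still holds C2 and its methyl group, while O4 stands on C2 alone. C2 there carries O4 in a double bond, N8 in a single bond, and its methyl group. So C6-N8 forms and C6-O4 breaks. C2-N8 drops to a single bond, and O4-C2 rises to a double bond. The step drawn here, read from left to right, is a Chapman rearrangement.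

B: Then C6 exchanges O4 for N8 as its partner, and C2 stays bound to both. Let us walk along the path.

A: Two conventions first. Throughout, energies are given in electronic energy at B3LYP-D3(BJ)/def2-SVP in the gas phase, unless something else is named, and a barrier is counted from the minimum at the reactant end of the path. For the bonds, the charges are IAO charges and the bond orders are of Wiberg's kind, in the IAO basis.

B: Keep your eye on C6 and the two atoms N8 and O4.

A: For C6, 3% into the stretch of the path in which the bonds change, the electronic energy at B3LYP-D3(BJ)/def2-SVP in the gas phase stands at 19.5 kcal/mol above the minimum at the reactant end of the path; C6-N8 is 2.21 Å long (bond order 0.07), C6-O4 is 1.43 Å long (0.92).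

B: Where does the transition state lie?

A: The transition state comes at 43% of the stretch of the path in which the bonds change. Judged by how far the bond changes have come, the transition state is central.

B: How high does that transition state stand?

A: The calculation finds a barrier in electronic energy above the minimum at the reactant end of the path at B3LYP-D3(BJ)/def2-SVP in the gas phase that comes to 40.9 kcal/mol. Beside it stands a barrier in electronic energy above the minimum at the reactant end of the path at ωB97M-V/def2-TZVP//B3LYP-D3(BJ)/def2-SVP in the gas phase that comes to 40.7 kcal/mol. The path has a single stage.

B: The atom to watch stays C6. What do C6-N8 and C6-O4 show toward the close of the stretch?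

A: 97% into the stretch of the path in which the bonds change, the electronic energy at B3LYP-D3(BJ)/def2-SVP in the gas phase stands at 0.4 kcal/mol below the minimum at the reactant end of the path; C6-N8 is 1.48 Å long (bond order 0.95), C6-O4 is 2.27 Å long (0.03). At 97% of that stretch the path is not yet at its end: the energy there lies 18.9 kcal/mol above the minimum at the product end of the path. In the calculation, the step as a whole carries a reaction energy of -19.3 kcal/mol in electronic energy between the minima at the two ends of the path at B3LYP-D3(BJ)/def2-SVP in the gas phase.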